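The forecaster saw the drawn structures, the list of bonds that change, and the question. It saw no length, no bond order and no energy from any calculation.

What do the structures show? The reactant is `[H]/N=[C:3](/C)[C:2](=O)[N:4]1[CH2:8][CH2:9]1`. A three-membered ring of N4, C8 and C9 hangs on the carbonyl carbon C2, and C2 in turn carries the imine carbon C3. The products are `[CH2:8]=[CH2:9]` and `[H]/N=[C:3](/C)[N:4]=[C:2]=O`. Between the two pictures C8-N4 breaks and C9-N4 breaks, C2-C3 breaks, and N4-C3 forms. In the drawn product N4-C2 rises to a double bond, and C8-C9 rises to a double bond in the two-carbon fragment.

How high did the forecaster put the barrier? The forecaster reasoned that loss of the two-carbon fragment alone would leave N4 short of electrons, at great cost. It reasoned that the shift of C3 to N4 would have to come in to make up for that. The forecaster argued that three sigma bonds breaking against one forming should mean a very high barrier. It thought that whatever the products gain would arrive too late to help at the saddle point.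

What geometry did it picture? The forecaster expected the ring bonds to N4 to be strongly stretched at the transition state, C9-N4 among them. The forecaster pictured C3 bridging C2 and N4, with the shift only partly done. It reasoned that N4-C3 should stand between its distance in the reactant and its length in the product, since the deficiency on N4 would have to build up before the shift pays.

What look did it give the transition state? The forecaster concluded that ring bonds largely broken and a shift partly made would put the transition state on the late side.

The RGD1 data set gives the saddle point and the energies: electronic energies at B3LYP-D3/TZVP in the gas phase, each side as the set optimised it, each molecule on its own. Ours, on the set's geometries, are the bond orders (Wiberg, IAO basis) and the IAO charges, at B3LYP-D3(BJ)/def2-SVP. The set assigned the saddle point to this reaction with a trained classifier, and it reports no path followed from it at a DFT level.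

Where do the ring bonds stand? The optimised saddle point has C9-N4 at 2.21 Å at the transition state; the forecast of 2.30 Å for C9-N4 was 0.09 Å too long, which counts as a hit. Its partner is found as C8-N4 at 2.26 Å. In bond order, the bond order of C8-N4 at the transition state, 0.22, and that of C9-N4, 0.24, are about the same.

Where is the migrating carbon? The computed geometry shows N4-C3 at 2.16 Å at the transition state; the forecast of 2.00 Å for N4-C3 was 0.16 Å too short. The bond that C3 gives up appears as C2-C3 at 1.70 Å, with a bond order of 0.60 for C2-C3.

What of the two bonds that only change their order? The calculation finds a bond order of 1.63 for N4-C2 and a bond order of 1.68 for C8-C9.

How far has each bond come? For the ring, C8-N4 stands at 77% of its change in bond order, and C9-N4 stands at 75% of its change in bond order. For the shift, N4-C3 stands at 18% of its change in bond order, and C2-C3 stands at 35% of its change in bond order. Set side by side, at the transition state, C9-N4 is further along than N4-C3, and at the transition state, C8-N4 is further along than C2-C3. Over the whole set, the four forming and breaking bonds have made 51% of their change in bond order on average at the transition state, and the spread among them is expressed by a synchronicity of 0.67 at the transition state. On the place of the saddle point between the two sides: the blind forecast that the transition state would be late does not hold: the saddle point is central.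

What are the energies? The two sides differ by a reaction energy that comes to -11.7 kcal/mol. The way back has a 64.4 kcal/mol reverse barrier above the separate products. In the forward direction the data set has a 52.8 kcal/mol barrier above the reactant; the blind forecast of 95.0 kcal/mol for the barrier was 42.2 kcal/mol too high.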